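Take the four-membered ring of `C[C:9]1=[C:7](C)[C@H:2](Oc2ccccc2)[C:3]1=O` as drawn. Counting round it gives C3, C2, C7 and C9. C3 carries the ketone oxygen. C2, next to it, carries one hydrogen and the phenoxy group. C7 and C9 share the ring double bond, and each of them carries a methyl group.

The reaction in question is the ring opening `C[C:9]1=[C:7](C)[C@H:2](Oc2ccccc2)[C:3]1=O>>C[C:9](/[C:7](C)=[CH:2]/Oc1ccccc1)=[C:3]=O`. C3-C2 breaks. C3-C9 rises to a double bond, which gives the ketene end of the product, with C3 keeping its oxygen. C7-C2 rises to a double bond, and C9-C7 drops to a single bond. These four changes are the same on both paths, and the phenoxy group stays on C2 throughout.

The fork lies in the new alkene between C7 and C2. The E-alkene path gives `C[C:9](=[C:3]=O)/[C:7](C)=[CH:2]/Oc1ccccc1`, with the phenoxy group trans to C9 across the new double bond. The Z-alkene path gives `C[C:9](=[C:3]=O)/[C:7](C)=[CH:2]\Oc1ccccc1`, with the phenoxy group cis to C9. The two groups on C2 are the whole difference: the drawn products differ only in which of them lies on the same side of the new double bond as C9.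

From the structures the forecaster reasoned that this would be a conrotatory opening with both groups on C2 turning in the same sense. The forecaster reasoned that the phenoxy group would swing outward on the E-alkene path and inward toward the forming ketene on the Z-alkene path. The forecaster argued that inward turning would push the filled orbitals of the oxygen into the region of the breaking bond and that this would be destabilizing. The forecaster thought that outward turning would let an oxygen lone pair overlap with empty character emerging at the breaking bond. An inward phenoxy group was expected to run into the ketene fragment and, mistakenly, the methyl on C7 (it is an outward phenoxy group that turns toward that methyl), while the hydrogen should pay almost nothing for turning inward. The forecaster expected that these arguments would all point the same way and that the E-alkene path would have the lower barrier. The forecaster guessed a figure for the gap as well.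

The level is ωB97M-V/def2-TZVP//B3LYP-D3(BJ)/def2-SVP in the gas phase and the energies are given in electronic energy, unless something else is named; a barrier is counted from the reactant at its lowest located minimum. The blind forecast that the E-alkene path would have the lower barrier holds: the barrier in electronic energy above the reactant at its lowest located minimum at ωB97M-V/def2-TZVP//B3LYP-D3(BJ)/def2-SVP in the gas phase on the E-alkene path, 28.2 kcal/mol, is lower than that on the Z-alkene path, 38.6 kcal/mol. On the size of the gap, the blind forecast of 10.0 kcal/mol for the gap by which the E-alkene path would lie below the other, both barriers taken in electronic energy above the reactant at its lowest located minimum at ωB97M-V/def2-TZVP//B3LYP-D3(BJ)/def2-SVP in the gas phase, came out 0.4 kcal/mol too small, which counts as a hit.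

The E-alkene path is favoured over the Z-alkene path, of the paths computed. In the calculation, the barrier in electronic energy above the reactant at its lowest located minimum at ωB97M-V/def2-TZVP//B3LYP-D3(BJ)/def2-SVP in the gas phase of the Z-alkene path lies 10.4 kcal/mol above that of the E-alkene path.

Now to the two transition states. The bond to look at is C3-C2, the one that breaks. C3-C2 at the E-alkene transition state, 2.11 Å, is shorter than that bond at the Z-alkene transition state, 2.16 Å. For placing each transition state along its path, bond orders are Wiberg bond orders in the IAO basis, at B3LYP-D3(BJ)/def2-SVP. The E-alkene transition state is central, and the Z-alkene transition state is late.

What about the products? Both hold the same atoms and the same ketene end, and they part company only at the geometry of the alkene. The reaction energy in electronic energy between the separate, relaxed molecules of the two sides at ωB97M-V/def2-TZVP//B3LYP-D3(BJ)/def2-SVP in the gas phase on the E-alkene path, 4.8 kcal/mol, and that on the Z-alkene path, 5.0 kcal/mol, are about the same.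

Last come the two barriers from the method that supplied the geometries. The barrier in electronic energy above the reactant at its lowest located minimum at B3LYP-D3(BJ)/def2-SVP in the gas phase on the E-alkene path, 24.8 kcal/mol, is lower than that on the Z-alkene path, 35.2 kcal/mol.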